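We stand at the reactant end of the path, and every bond of the ring is in place: `N#CC[C:8]1(CC#N)[N:3]=[N:1][C:7]2(CCCC2)[S:6]1`. Let us walk round that ring on the board. C8 is bonded to N3, N3 is doubly bonded to N1, N1 is bonded to C7, C7 is bonded to S6, and S6 closes back onto C8, so we have a five-membered ring holding one sulfur, two nitrogens and two carbons. C8 carries two identical arms, each a methylene group ending in a cyano group. C7 is a spiro centre: it is also a member of a cyclopentane ring.

Now we write the whole step across the board: `N#CC[C:8]1(CC#N)[N:3]=[N:1][C:7]2(CCCC2)[S:6]1>>N#CC[C:8](CC#N)=[S+:6][C-:7]1CCCC1.[N:3]#[N:1]`. The step drawn here, read from left to right, is a loss of dinitrogen from a 2,5-dihydro-1,3,4-thiadiazole to a reactive thiocarbonyl ylide, which goes on to a thiirane in the Barton-Kellogg olefination.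

Reading the two sides against each other, we see that two bonds break, C8-N3 and N1-C7. N3 and N1 leave the ring as a free molecule of dinitrogen, and the remaining fragment is the open chain of C8, S6 and C7, with a formal plus charge on S6 and a formal minus charge on C7. In that drawing C8-S6 rises to a double bond, and N3-N1 rises to a triple bond. The cyclopentane ring and the two arms appear alike on both sides. The drawing gives us the two ends; the way between them is open, and for that we turn to the calculation.

Here the level is B3LYP-D3(BJ)/def2-SVP in the gas phase, energies are told in electronic energy and a barrier is measured from the minimum at the reactant end of the path, save where something else is named. The bond orders are of Wiberg's kind, in the IAO basis.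

We keep our eyes on C8-N3 and N1-C7. 24% of the way along the stretch of the path in which the bonds change, the electronic energy at B3LYP-D3(BJ)/def2-SVP in the gas phase lies 23.2 kcal/mol above the minimum at the reactant end of the path; C8-N3 measures 1.89 Å (bond order 0.65), N1-C7 measures 1.73 Å (0.74).

Where does the transition state lie? The transition state is reached at 43% of the stretch of the path in which the bonds change.

How high is that saddle point? The calculation finds a barrier that comes to 29.1 kcal/mol in electronic energy above the minimum at the reactant end of the path at B3LYP-D3(BJ)/def2-SVP in the gas phase. Beside it stands a barrier that comes to 33.1 kcal/mol in electronic energy above the minimum at the reactant end of the path at ωB97M-V/def2-TZVP//B3LYP-D3(BJ)/def2-SVP in the gas phase.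

And how far have the two breaking bonds come at that saddle point? At the transition state the two breaking bonds stand, on average, at 58% of their change in bond order; under 40% counts as early and over 60% as late, so it is central; the per cent of the stretch measures something else, the place on the way. Along the path the bonds change in one stage.

Now we look again at C8-N3 and N1-C7, this time on the other side of the saddle point. 98% of the way along the stretch of the path in which the bonds change, the electronic energy at B3LYP-D3(BJ)/def2-SVP in the gas phase lies 17.3 kcal/mol above the minimum at the reactant end of the path; C8-N3 measures 2.66 Å (bond order 0.06), N1-C7 measures 2.67 Å (0.06).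

From the point at 98% of that stretch the energy has 6.1 kcal/mol yet to fall to the minimum at the product end of the path. For the step as a whole the calculation gives an 11.2 kcal/mol reaction energy in electronic energy between the minima at the two ends of the path at B3LYP-D3(BJ)/def2-SVP in the gas phase. This step's reaction energy is better taken from ωB97M-V/def2-TZVP, which on the same geometries gives +9.0 kcal/mol.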